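Which groups sit on or next to the reacting atoms of `C[Si:4](C)(C)[C@@H:5]1[CH:3]=[CH:8][CH:6]=[C:2]1C(F)F>>C[Si:4](C)(C)[C@H:3]1[CH:5]=[C:2](C(F)F)[CH:6]=[CH:8]1`? In the reactant, the trimethylsilyl group stands on C5, and C5 also bears one hydrogen. The carbon skeleton around it is a five-membered ring, and C5 is its one saturated carbon. The two ring neighbours of C5 are C3 and C2. C3 bears one hydrogen. C2 bears the difluoromethyl group. The remaining ring atoms, C8 and C6, bear one hydrogen each. The two double bonds as drawn are C3-C8 and C6-C2.

And the product? There the trimethylsilyl group stands on C3, which bears one hydrogen as well and is now the saturated ring carbon. C5 bears one hydrogen, C2 still bears the difluoromethyl group, and C8 and C6 keep their hydrogens. The two double bonds as drawn are C5-C2 and C8-C6. C3 and C5 are ring neighbours on both sides of the arrow.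

As drawn, from left to right, this step is a [1,5]-sigmatropic shift of a silyl group around a cyclopentadiene ring.

Which bonds break and which form? The one bond that breaks is Si4-C5, and the one that forms is Si4-C3. The silicon atom passes from C5 to its ring neighbour C3, and its three methyl groups go with it.

What becomes of the double bonds? C5-C2 rises to a double bond, and C8-C6 rises to a double bond. C3-C8 drops to a single bond, and C6-C2 drops to a single bond. All four changes lie in the ring, in the same step as drawn.

Where does the difluoromethyl group stand relative to the silicon? In the reactant it sits on C2, a direct ring neighbour of the carbon that bears the silicon. In the product C5 stands between C2 and the carbon that bears the silicon. The group itself keeps its bond to C2.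

How far along the path have Si4-C3 and Si4-C5 come at the saddle point?

Counted from the minimum at the reactant end of the path, the energies are electronic, at B3LYP-D3(BJ)/def2-SVP in the gas phase; how far a bond has come is measured by the share made of its change in Wiberg bond order from end to end of the path. The barrier comes to 15.0 kcal/mol, the reaction energy to +2.9 kcal/mol. The saddle point has Si4-C3 at 2.21 Å (bond order 0.39) and Si4-C5 at 2.24 Å (bond order 0.34). There the two forming and breaking bonds have come 54% of their way on the mean; in its class, 209 steps computed alike, the median is 51% and eight of ten lie between 49% and 54%: this step lies at the upper edge of that span, within a point of its end. Cut in two at their median reaction energy, +1.8 kcal/mol, these steps part so: the half with the lower reaction energies has its saddle points at a median of 50%, the other half at 52%: in this class the bonds have come less far at the saddle points of the steps with the lower reaction energies; this step is of the half with the higher reaction energies. Its class beside two others computed alike, in the order of their median reaction energies; each gives that median and the median of how far the bonds have come at the saddle points: 228 steps of the kind a 1,3-dipolar cycloaddition of a nitrone to an alkyne: -43.2 kcal/mol, 31%; 75 steps of the kind a transfer of two hydrogens from formic acid to an imine, drawn as one step: -19.4 kcal/mol, 50%; this step's own class, 209 steps: +1.8 kcal/mol, 51%. Within 3 points of the median of this step's class: there lie eight of ten or more of its steps, and so much a next step of the class has to allow for; less far the lower that next step's reaction energy.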